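The question: what path does the ring take in `CC(C)[C:5]1=[CH:4][CH2:1][S:6](=O)(=O)[CH2:3][CH:8]=[CH:10]1>>CC(C)/[C:5]([CH:4]=[CH2:1])=[CH:10]/[CH:8]=[CH2:3].O=[S:6]=O`, and how high is its barrier?

The reactant is a ring of seven atoms. S6 carries two oxygens and stands between two methylene carbons, C1 and C3. C1 is joined to C4, and C4 is double-bonded to C5, which carries the isopropyl group. C3 is joined to C8, and C8 is double-bonded to C10, which bears only hydrogen and links back to C5. The step drawn here, read from left to right, is a cheletropic loss of sulfur dioxide from a 2,7-dihydrothiepine 1,1-dioxide to a hexa-1,3,5-triene whose middle double bond is cis along the chain. C1-S6 and C3-S6 break. C1-C4, C5-C10 and C8-C3 rise to double bonds, while C4-C5 and C10-C8 drop to single bonds.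

The forecaster reasoned that both carbon-sulfur bonds would weaken together through allylic delocalization on each side, and that a single stage should carry the ring to the open triene. The forecaster expected C1-S6 to change before C3-S6 because the isopropyl group on C5 would stabilize the allylic unit on that side. The forecaster judged the loss of sulfur dioxide to be exothermic, and it reasoned that the transition state should therefore be central. The forecaster assumed that a seven-membered ring would give up this fragment with ease, and it guessed the height of the barrier from that.

The level is B3LYP-D3(BJ)/def2-SVP in the gas phase and the energies are given in electronic energy, unless something else is named; a barrier is counted from the minimum at the reactant end of the path. By bond order is meant the Wiberg bond order in the IAO basis, by charge the IAO charge.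

The atoms to watch are C1, C3 and S6: 1% into the stretch of the path in which the bonds change, the electronic energy at B3LYP-D3(BJ)/def2-SVP in the gas phase stands at 5.9 kcal/mol above the minimum at the reactant end of the path; C1-S6 is 1.93 Å long (bond order 0.67), C3-S6 is 1.86 Å long (0.70).

Where does the transition state lie? The transition state lies at 42% of the stretch of the path in which the bonds change. The blind forecast that the transition state would be central does not hold: the two breaking bonds have made 63% of their change in bond order at the transition state, on average: by that measure (under 40% early, over 60% late) it is late; where it lies on the way, in per cent of the stretch, is another measure.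

How high is the climb? The calculation gives a 38.5 kcal/mol barrier in electronic energy above the minimum at the reactant end of the path at ωB97M-V/def2-TZVP//B3LYP-D3(BJ)/def2-SVP in the gas phase. Beside it stands a 21.4 kcal/mol barrier in electronic energy above the minimum at the reactant end of the path at B3LYP-D3(BJ)/def2-SVP in the gas phase. The blind forecast of 25.0 kcal/mol for the barrier in electronic energy above the minimum at the reactant end of the path at B3LYP-D3(BJ)/def2-SVP in the gas phase was 3.6 kcal/mol too high.

Do C1-S6 and C3-S6 change together, or one after the other? The blind forecast that C1-S6 would change before C3-S6 along the path has the numbers leaning its way: they put C1-S6 ahead, though not by enough on every measure for a firm call.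

Back to the same two bonds, C1-S6 and C3-S6, on the far side of the saddle: 75% into the stretch of the path in which the bonds change, the electronic energy at B3LYP-D3(BJ)/def2-SVP in the gas phase stands at 17.5 kcal/mol above the minimum at the reactant end of the path; C1-S6 is 2.88 Å long (bond order 0.04), C3-S6 is 2.67 Å long (0.10).

At 75% of that stretch the path is not yet at its end: the energy there lies 8.6 kcal/mol above the minimum at the product end of the path. The step has a reaction energy of 8.9 kcal/mol in electronic energy between the minima at the two ends of the path at B3LYP-D3(BJ)/def2-SVP in the gas phase. The forecaster's guess that the loss of sulfur dioxide would be exothermic does not hold at this level.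

In how many stages does the path run? The blind forecast that the path would run in one stage holds: the path has a single stage. With the geometries unchanged, a better level, ωB97M-V/def2-TZVP, gives this step a reaction energy of +21.6 kcal/mol.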